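Question: which bonds must break and which must change order, between which labelled atoms, in `N#CC[n:9]1[n:4][c:5](-c2ccccc2)[o:1][c:7]1=O>>N#CC[N-:9][N+:4]#[C:5]c1ccccc1.O=[C:7]=[O:1]`, and how high is the barrier of this step?

As drawn, from left to right, this step is a loss of carbon dioxide from a 1,3,4-oxadiazol-2(3H)-one to a nitrile imine.

C5-O1 and N9-C7 are the two bonds that break. Both are bonds of the ring, and no bond forms between atoms that were apart in the reactant. The reactant `N#CC[n:9]1[n:4][c:5](-c2ccccc2)[o:1][c:7]1=O` is a neutral five-membered ring, running N9, N4, C5, O1, C7 and back to N9, with the two nitrogens side by side. C7 is the carbonyl carbon: it stands between N9 and O1 and bears an oxygen outside the ring. C5 stands between N4 and O1, carries the phenyl group, and is joined to N4 by a double bond as drawn. N9 carries the cyanomethyl group, and the cyano group at its end stands apart from every bond that changes. N4 bears no substituent.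

Two cuts in a ring leave two pieces, and O1 departs with C7. One product is `O=[C:7]=[O:1]`: C7-O1 rises to a double bond, and the unlabelled oxygen keeps its double bond to C7, which now bears two doubly bonded oxygens. The other product is the open chain `N#CC[N-:9][N+:4]#[C:5]c1ccccc1`, in which N9 stays joined to N4. New in it are the triple bond C5-N4, a formal positive charge on N4 and a formal negative charge on N9, which keeps the cyanomethyl group.

On geometries from B3LYP-D3(BJ)/def2-SVP throughout: electronic energies in the gas phase, with barriers from the reactant at its lowest located minimum.

Between M06-2X/def2-TZVP and ωB97M-V/def2-TZVP this step's barrier moves by +1.1 kcal/mol: from 55.7 kcal/mol to 56.8 kcal/mol.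

Among the 83 steps of its class computed alike the median move is +0.8 kcal/mol; between +0.5 kcal/mol and +1.4 kcal/mol lie eight of ten: this step lies inside that span.

In eight of ten or more of these steps the class's median, added to the barrier at M06-2X/def2-TZVP, gave the barrier at ωB97M-V/def2-TZVP to within 0.6 kcal/mol: on a next step of the class computed alike allow for that much.

On this step itself 55.7 kcal/mol with the median added gives 56.5 kcal/mol, 0.3 kcal/mol from the 56.8 kcal/mol at ωB97M-V/def2-TZVP: within that allowance; taken as it is, the barrier at M06-2X/def2-TZVP misses that at ωB97M-V/def2-TZVP by 1.1 kcal/mol; this step is itself among the 83 steps counted.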